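`O=c1o[cH:4][cH:2][cH:8][c:3]1C(F)(F)F.C[C:5]#[C:1]Br`

C3-C5 and C4-C1 are the two bonds to make in `O=c1o[cH:4][cH:2][cH:8][c:3]1C(F)(F)F.C[C:5]#[C:1]Br>>C[C:5]1=[C:1](Br)[C@@H:4]2OC(=O)[C@@:3]1(C(F)(F)F)[CH:8]=[CH:2]2`, and the drawing has no bond to break. C5 and C1 are the two ends of the triple bond in `C[C:5]#[C:1]Br`: C1 carries the bromine, C5 the methyl group. The other reactant, `O=c1o[cH:4][cH:2][cH:8][c:3]1C(F)(F)F`, is a six-membered ring. In that ring C3 and C4 stand opposite each other, with the carbonyl carbon and the ring oxygen on one path between them and C8 and C2 on the other. Once C3-C5 and C4-C1 stand, C3-C8 and C4-C2 drop to single bonds, C8-C2 rises to a double bond and C5-C1 ends as a double bond. C3 and C4 are then bridged three ways, by the carbonyl carbon with the ring oxygen, by C8 with C2, and by C5 with C1.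

Now the one change. In `O=c1o[cH:4][cH:2][cH:8][c:3]1C(F)(F)F` the trifluoromethyl group sits on C3. In `O=c1o[cH:4][cH:2][cH:8][c:3]1Cl` a chloro group sits there, and everything else stays as it was. C3 gains a bond in this reaction, and the change therefore stands directly on a reacting atom.

What does this swap do to the barrier? What happens at the transition state, at C3 and at its new bond? Where does the step end for each member?

Unless something else is named, an energy here is an electronic energy at ωB97M-V/def2-TZVP on geometries from B3LYP-D3(BJ)/def2-SVP in the gas phase, and a barrier is counted from the separated molecules. On the barrier, going from the chloro member to the trifluoromethyl member raises the barrier in electronic energy above the separated molecules at ωB97M-V/def2-TZVP//B3LYP-D3(BJ)/def2-SVP in the gas phase by 2.2 kcal/mol, from 21.7 kcal/mol to 23.9 kcal/mol.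

Next come the two transition states. By bond order is meant the Wiberg bond order in the IAO basis, by charge the IAO charge, at B3LYP-D3(BJ)/def2-SVP. The group stands on C3. The new bond to ask about is C3-C5, set against C4-C1. How does C3-C5 stand with the trifluoromethyl group in place? At the transition state of the trifluoromethyl member, C3-C5 is less advanced than C4-C1. And with the chloro group on C3? C4-C1 is further along than C3-C5 at the transition state of the chloro member.

How evenly do the two new bonds move in each member? The synchronicity at the transition state of the trifluoromethyl member, 0.74, is larger than that at the transition state of the chloro member, 0.68. What charge sits on C3, the carbon that carries the change? The charge on C3 at the transition state of the trifluoromethyl member, -0.13 e, is more negative than that at the transition state of the chloro member, -0.08 e. Across the remaining reacting carbons, the two members are about the same in the mean share of their change in bond order that the two forming bonds have made, the charge on C4, the charge on C5 and the charge on C1, all at the transition state. Where on the path do these structures stand? The transition state is early in both members.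

Then the far end of the path, the bridged product. Where does each member land? The reaction energy in electronic energy between the separate, relaxed molecules of the two sides at ωB97M-V/def2-TZVP//B3LYP-D3(BJ)/def2-SVP in the gas phase for the chloro member, -43.3 kcal/mol, and that for the trifluoromethyl member, -43.6 kcal/mol, are about the same.

A second pair of barriers comes straight from the geometry calculations, to set beside the pair given earlier: the barrier in electronic energy above the separated molecules at B3LYP-D3(BJ)/def2-SVP in the gas phase for the trifluoromethyl member, 18.3 kcal/mol, is higher than that for the chloro member, 16.2 kcal/mol.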